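At the reactant end of the path the molecule is an open chain, and the reaction as drawn is `C/[C:8]([N:7]=[N+:5]=[N-:4])=[N:3]\c1ccc(-c2ncco2)cc1>>C[c:8]1[n:7][n:5][n:4][n:3]1-c1ccc(-c2ncco2)cc1`. As drawn, from left to right, this step is an azide-tetrazole ring closure.

The left-hand structure can be read atom by atom. C8 carries a methyl group, and it is joined to N7 by a single bond and to N3 by a double bond. N3 bears a benzene ring, and the position opposite on that ring holds an oxazole ring. The chain N7, N5, N4 is drawn with two double bonds, a positive formal charge on N5 and a negative formal charge on N4. N3 and N4 share no bond in this structure. The right-hand structure holds a new five-membered ring of one carbon and four nitrogens, and the benzene and oxazole rings are drawn as they were.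

The two drawings settle which atoms are involved. N3-N4 forms, and it closes the ring. Three further bonds take part: C8-N7, N3-C8 and N5-N4, all of them present in the left-hand structure. The drawings leave the energies and the course of the path open, and two conventions apply to all that comes below. Energies are given in electronic energy at B3LYP-D3(BJ)/def2-SVP in the gas phase, unless something else is named, and a barrier is counted from the minimum at the reactant end of the path. The charges are IAO charges and the bond orders are of Wiberg's kind, in the IAO basis.

The atoms to watch on the climb are N3 and N4, the two ends of the new bond. In the calculation, at 2% of the stretch of the path in which the bonds change the electronic energy at B3LYP-D3(BJ)/def2-SVP in the gas phase is 11.1 kcal/mol above the minimum at the reactant end of the path, with N3-N4 at 2.50 Å (bond order 0.11).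

Where does the transition state lie? The transition state comes at 33% of the stretch of the path in which the bonds change. And how does it stand in terms of the bond changes? Judged by how far the bond changes have come, the transition state is early.

How high is the saddle point? The calculation gives a barrier in electronic energy above the minimum at the reactant end of the path at B3LYP-D3(BJ)/def2-SVP in the gas phase that comes to 14.3 kcal/mol. Beside it stands a barrier in electronic energy above the minimum at the reactant end of the path at ωB97M-V/def2-TZVP//B3LYP-D3(BJ)/def2-SVP in the gas phase that comes to 15.1 kcal/mol.

Where along the stretch does N3-N4 reach the midpoint of its change? N3-N4 reaches half of its change at 59% of the stretch of the path in which the bonds change.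

Does the path hold an intermediate between its two ends? The path has a single stage.

The same pair of atoms, N3 and N4, is the one to look at on the product side of the saddle point. There, at 95% of the stretch of the path in which the bonds change the electronic energy at B3LYP-D3(BJ)/def2-SVP in the gas phase is 4.0 kcal/mol below the minimum at the reactant end of the path, with N3-N4 at 1.47 Å (bond order 1.07).

At 95% of that stretch the path is not yet at its end: the energy there lies 7.2 kcal/mol above the minimum at the product end of the path. The computed path has a -11.2 kcal/mol reaction energy in electronic energy between the minima at the two ends of the path at B3LYP-D3(BJ)/def2-SVP in the gas phase.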